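`CS[C@@H]1C[C@:3]2(c3ccccc3)[N:9]=[CH:8][C@H:6]1[N:5]=[N:4]2`

Same in both reactions: a bicyclic skeleton in which three two-atom bridges join the bridgeheads C3 and C6. One bridge is N4 and N5, one is N9 and C8, and one is a methylene next to a carbon bearing the methylthio group. The phenyl member as drawn: `CS[C@@H]1C[C@:3]2(c3ccccc3)[N:9]=[CH:8][C@H:6]1[N:5]=[N:4]2>>CS[C@@H]1C[C:3](c2ccccc2)=[N:9][CH:8]=[CH:6]1.[N:5]#[N:4]`. The methyl member as drawn: `CS[C@@H]1C[C@:3]2(C)[N:9]=[CH:8][C@H:6]1[N:5]=[N:4]2>>CS[C@@H]1C[C:3](C)=[N:9][CH:8]=[CH:6]1.[N:5]#[N:4]`.

Reading off the drawings, two bonds break, C3-N4 and N5-C6, and N4-N5 leaves as dinitrogen with a triple bond. In what stays behind, C3-N9 rises to a double bond, C8-N9 drops to a single bond and C6-C8 rises to a double bond. That product is a six-membered ring holding one nitrogen.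

One thing is changed: the group on C3, phenyl in one reaction and methyl in the other. C3 loses a bond here, and the change sits directly on that reacting atom. What does this do to the barrier? What happens around C3 at the transition state? Where does each reaction end?

Energies need a convention: unless something else is named, an energy here is an electronic energy at ωB97M-V/def2-TZVP on geometries from B3LYP-D3(BJ)/def2-SVP in the gas phase, and a barrier is counted from the reactant at its lowest located minimum. For the barrier itself, going from the methyl member to the phenyl member lowers the barrier in electronic energy above the reactant at its lowest located minimum at ωB97M-V/def2-TZVP//B3LYP-D3(BJ)/def2-SVP in the gas phase by 1.3 kcal/mol, from 9.9 kcal/mol to 8.6 kcal/mol.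

Now each transition state. The bond orders are of Wiberg's kind, in the IAO basis and the charges are IAO charges, at B3LYP-D3(BJ)/def2-SVP. The group stands on C3. The bond to ask about next is C3-N4, then its partner N5-C6 at the other bridgehead. How far has each come? At the transition state of the phenyl member, C3-N4 and N5-C6 are about equally far along, and at the transition state of the methyl member, N5-C6 and C3-N4 are about equally far along. On the position along the path, the transition state is early in both members. Going through the reacting atoms, the two members are about the same in the share of its change in bond order that C3-N4 has made, the share of its change in bond order that N5-C6 has made, the charge on N4, the charge on N5 and the charge on C6, all at the transition state.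

And C3 itself, the atom carrying the group? The charge on C3 at the transition state of the methyl member, 0.20 e, is more positive than that at the transition state of the phenyl member, 0.17 e.

Next, the far end of the step, with dinitrogen gone: the reaction energy in electronic energy between the separate, relaxed molecules of the two sides at ωB97M-V/def2-TZVP//B3LYP-D3(BJ)/def2-SVP in the gas phase for the phenyl member, -39.6 kcal/mol, is lower than that for the methyl member, -36.8 kcal/mol.

Last, one more look at the pair of barriers: the barrier in electronic energy above the reactant at its lowest located minimum at B3LYP-D3(BJ)/def2-SVP in the gas phase for the methyl member, 6.0 kcal/mol, and that for the phenyl member, 5.3 kcal/mol, are about the same.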